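`CO[c:3]1[cH:6][cH:8]o[cH:4]1.C[CH:1]=[O:9]>>CO[C:3]1=[CH:6][C@@H:8]2O[C@H:4]1[C@@H:1](C)[O:9]2`

`CO[c:3]1[cH:6][cH:8]o[cH:4]1.COC(=O)[CH:1]=[O:9]>>COC(=O)[C@@H:1]1[C@@H:4]2O[C@@H:8]([CH:6]=[C:3]2OC)[O:9]1`

The two reactions shown share their class: either one, taken from left to right as drawn, is a hetero-Diels-Alder reaction of a diene with a heterodienophile.

Constant across both: the left-hand side holds a furan ring with a methoxy group on C3 and its ring oxygen between C4 and C8, and next to it an aldehyde with the double bond C1-O9. Each left-hand side is two separate molecules, each right-hand side one bridged bicyclic molecule. Two bonds are new on the right: C4-C1 and C8-O9. C1-O9 drops to a single bond. Within the furan ring, C4-C3 and C6-C8 each drop to a single bond, and C3-C6 rises to a double bond. That gives a new ring of six atoms, C1, O9, C8, C6, C3 and C4, and the old ring oxygen links C4 and C8 across it. The one group that changes stands on C1: a methyl group in the methyl member, a methoxycarbonyl group in the methoxycarbonyl member. On the left-hand side it is bonded to the aldehyde carbon C1; on the right-hand side it is bonded to that same C1, now a ring carbon joined to C4 and O9. In both members the group stands directly on an atom whose bonds change.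

A reaction energy is, for both members, the difference between the separate, relaxed molecules of the two sides, left-hand side subtracted from right-hand side; what is compared throughout is the electronic reaction energy in the gas phase; two reaction energies within 1.0 kcal/mol of each other are too close to call; otherwise the more negative one is named as the lower; the same structures, those optimised at B3LYP-D3(BJ)/def2-SVP, are used at both levels.

The methyl member has a reaction energy of -2.9 kcal/mol at M06-2X/def2-TZVP, the methoxycarbonyl member one of -7.7 kcal/mol, so that the methoxycarbonyl member lies 4.8 kcal/mol lower.

At ωB97M-V/def2-TZVP, -4.1 kcal/mol is computed as the reaction energy of the methyl member, -9.2 kcal/mol as that of the methoxycarbonyl member: the methoxycarbonyl member is lower in reaction energy by 5.1 kcal/mol.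

The methoxycarbonyl member's reaction energy less the methyl member's equals the energy of an exchange on paper, in which the methoxycarbonyl member's reaction runs forwards and the methyl member's backwards.

Putting ωB97M-V/def2-TZVP in place of M06-2X/def2-TZVP shifts the methyl member's reaction energy by -1.2 kcal/mol and the methoxycarbonyl member's by -1.5 kcal/mol; that takes the difference from -4.8 kcal/mol to -5.1 kcal/mol: a change of 0.3 kcal/mol.

The count for this class covers 527 pairs built from 530 reactions: the median shift of a reaction energy is 0.7 kcal/mol in size, the median change of a difference 0.2 kcal/mol; eight in ten differences change by 0.5 kcal/mol or less; a lower member is named at M06-2X/def2-TZVP in 373 pairs; at ωB97M-V/def2-TZVP that member stays lower in 354, gives way in none, and the call is too close in 19; this pair is part of that count.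

If the pair is a new one of this class, no correction is applied: the difference at M06-2X/def2-TZVP is taken over at ωB97M-V/def2-TZVP, and eight times out of ten that misses by 0.5 kcal/mol or less; in 354 of the 373 ranked pairs the lower member stays the same; single reaction energies are shifted at least twice as much, 0.7 kcal/mol against 0.2 kcal/mol in the median; whether either level is right in itself, these counts do not say.

This pair: a change of 0.3 kcal/mol in the difference, within the 0.5 kcal/mol that covers eight pairs in ten; the methoxycarbonyl member stays the lower member, at M06-2X/def2-TZVP and at ωB97M-V/def2-TZVP.

How often such an estimate holds was counted on some computed cases of the class; for further cases it may hold less often.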